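Let us put the molecules on the board and read them before anything else. On one side stands the azomethine imine `CCC(=O)[N-:4][N+:6](C)=[CH2:1]`: N4 carries the acyl group and a negative formal charge, N6 carries a methyl group and a positive formal charge, and C1 is a bare methylene end, double-bonded to N6. On the other side we draw the alkyne `FC[C:9]#[CH:2]`, where C2 is the terminus with its one hydrogen and C9 carries a methylene group bearing one fluorine.

The whole step as drawn is `CCC(=O)[N-:4][N+:6](C)=[CH2:1].FC[C:9]#[CH:2]>>CCC(=O)[N:4]1[N:6](C)[CH2:1][CH:2]=[C:9]1CF`. Two bonds form, C1-C2 and N4-C9, while C1-N6 drops to a single bond and C2-C9 drops to a double bond. The product `CCC(=O)N1C(CF)=CCN1C` holds a five-membered ring.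

Now we make the one change. The trifluoromethyl member keeps the same azomethine imine and takes the alkyne `FC(F)(F)C[C:9]#[CH:2]`. The methylene on C9 stays, and its fluorine gives way to a trifluoromethyl group. The change therefore sits on an atom next to C9, and that atom neither gains nor loses a bond in the step.

What would we say from the structures alone? The forecaster reasoned that one close fluorine and three distant ones should lower the empty orbital of the alkyne to a roughly comparable degree. It also reasoned that the freely rotating methylene would let the trifluoromethyl group turn away from N4 and its acyl group. The forecaster concluded that the two barriers would come out about the same.

The setting, unless another is named: electronic energy, ωB97M-V/def2-TZVP//B3LYP-D3(BJ)/def2-SVP, the gas phase, with a barrier measured from the separated molecules. The blind forecast that the two barriers would come out about the same does not hold: the barrier in electronic energy above the separated molecules at ωB97M-V/def2-TZVP//B3LYP-D3(BJ)/def2-SVP in the gas phase for the trifluoromethyl member, 12.2 kcal/mol, is higher than that for the fluoro member, 10.8 kcal/mol. On the size of the gap, the blind forecast of 0.5 kcal/mol for the gap between the two barriers in electronic energy above the separated molecules at ωB97M-V/def2-TZVP//B3LYP-D3(BJ)/def2-SVP in the gas phase came out 0.9 kcal/mol too small. Member against member, the barrier in electronic energy above the separated molecules at ωB97M-V/def2-TZVP//B3LYP-D3(BJ)/def2-SVP in the gas phase of the trifluoromethyl member lies 1.4 kcal/mol above that of the fluoro member.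

Let us turn to the transition states and set them side by side. By bond order is meant the Wiberg bond order in the IAO basis, at B3LYP-D3(BJ)/def2-SVP. The bond to ask about is N4-C9, closing on the carbon that carries the altered group. Then comes C1-C2, at the alkyne terminus. For the pair, the transition state is early in both members. Looking at these two bonds in each member, the two members are about the same in the mean share of their change in bond order that the two forming bonds have made, the share of its change in bond order that C1-C2 has made, the share of its change in bond order that N4-C9 has made and the synchronicity, all at the transition state.

And where does the step end? The reaction energy in electronic energy between the separate, relaxed molecules of the two sides at ωB97M-V/def2-TZVP//B3LYP-D3(BJ)/def2-SVP in the gas phase for the fluoro member, -66.8 kcal/mol, is lower than that for the trifluoromethyl member, -65.3 kcal/mol.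

One further pair of barriers remains for us to write up beside the first. The barrier in electronic energy above the separated molecules at B3LYP-D3(BJ)/def2-SVP in the gas phase for the trifluoromethyl member, 7.0 kcal/mol, is higher than that for the fluoro member, 5.6 kcal/mol.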